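`CC(C)c1ccccc1-[c:9]1[n:6][n:1][n:8](C)[n:5]1`

Start with the drawing, as any synthetic chemist would. The ring has five atoms: one carbon, C9, and four nitrogens, N6, N1, N8 and N5, in that sequence around the ring. C9 carries a benzene ring, and that benzene ring has an isopropyl group on the carbon next to the point of attachment. N8 carries a methyl group. The step as drawn is `CC(C)c1ccccc1-[c:9]1[n:6][n:1][n:8](C)[n:5]1>>CC(C)c1ccccc1[C:9]#[N+:5][N-:8]C.[N:6]#[N:1]`. The step drawn here, read from left to right, is a loss of dinitrogen from a 2,5-disubstituted tetrazole to a nitrile imine. Two bonds break, C9-N6 and N8-N1, so N6 and N1 leave as a molecule of dinitrogen. C9 stays bonded to N5, N5 stays bonded to N8, and the drawing puts a triple bond on C9-N5 and a negative charge on N8.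

The forecaster reasoned that the step must give up an aromatic ring before the dinitrogen triple bond is complete. It expected the ring to have to distort on the way to the saddle point. The forecaster thought that conjugation between the benzene ring and the developing nitrile imine would help a little. It expected the isopropyl group to twist the benzene ring and so limit that help. The forecaster reasoned that the nitrile imine would be a high-energy dipole at the end of the path. It expected the dinitrogen triple bond to pay for nearly all of that and for the lost ring, which would leave the step somewhat uphill in electronic energy.

How high is the climb, then? Unless something else is named, an energy here is an electronic energy at ωB97M-V/def2-TZVP on geometries from B3LYP-D3(BJ)/def2-SVP in the gas phase, and a barrier is counted from the minimum at the reactant end of the path. For this step the calculation finds a barrier of 49.3 kcal/mol in electronic energy above the minimum at the reactant end of the path at ωB97M-V/def2-TZVP//B3LYP-D3(BJ)/def2-SVP in the gas phase. The blind forecast of 38.0 kcal/mol for the barrier in electronic energy above the minimum at the reactant end of the path at ωB97M-V/def2-TZVP//B3LYP-D3(BJ)/def2-SVP in the gas phase was 11.3 kcal/mol too low.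

The same structures can be put through other levels. The barrier in electronic energy above the minimum at the reactant end of the path in the gas phase, always with the saddle point and the minima on both sides as optimised at B3LYP-D3(BJ)/def2-SVP, comes to 42.1 kcal/mol at B3LYP-D3(BJ)/def2-SVP, 47.8 kcal/mol at M06-2X/6-311+G(d,p), 49.6 kcal/mol at ωB97X-D/def2-TZVP and 49.3 kcal/mol at ωB97M-V/def2-TZVP. Two of those gaps are worth spelling out. Set against B3LYP-D3(BJ)/def2-SVP, M06-2X/6-311+G(d,p)//B3LYP-D3(BJ)/def2-SVP raises the barrier, counted from the minimum at the reactant end of the path, by 5.7 kcal/mol, both in electronic energy in the gas phase. Set against B3LYP-D3(BJ)/def2-SVP, ωB97X-D/def2-TZVP//B3LYP-D3(BJ)/def2-SVP raises the barrier, counted from the minimum at the reactant end of the path, by 7.5 kcal/mol, both in electronic energy in the gas phase.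

That leaves the products, dinitrogen and the nitrile imine, set against the tetrazole. The step has a reaction energy in electronic energy between the minima at the two ends of the path at ωB97M-V/def2-TZVP//B3LYP-D3(BJ)/def2-SVP in the gas phase that comes to 23.3 kcal/mol. The blind forecast of 12.0 kcal/mol for the reaction energy in electronic energy between the minima at the two ends of the path at ωB97M-V/def2-TZVP//B3LYP-D3(BJ)/def2-SVP in the gas phase was 11.3 kcal/mol too low. The geometry's own level has a reaction energy in electronic energy between the minima at the two ends of the path at B3LYP-D3(BJ)/def2-SVP in the gas phase that comes to 22.0 kcal/mol.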